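How far can I get on this step from the structures alone, `COC(=O)[CH:8]=[N+:7]=[N-:5].C[C:9]#[C:4]C(F)F>>COC(=O)[C@@H:8]1[N:7]=[N:5][C:4](C(F)F)=[C:9]1C`, and what does a calculation then add?

The forecaster thought that the diazo compound would add across the triple bond, with C8 and N5 as the two ends of its dipole. The step drawn here, read from left to right, is a 1,3-dipolar cycloaddition of a diazo compound to an alkyne. Partner A is `COC(=O)[CH:8]=[N+:7]=[N-:5]`, which bears N5, N7 and C8, and partner B is `C[C:9]#[C:4]C(F)F`, which bears C4 and C9.

Read the drawing with me before going on. C8 carries the ester group and a hydrogen, and it is joined to N7, which is joined to the end nitrogen N5. On the other molecule, C9 carries a methyl group and C4 a difluoromethyl group. C8-C9 and N5-C4 form, C8-N7 drops to a single bond, C9-C4 drops to a double bond, and the product is a five-membered ring of C8, N7, N5, C4 and C9.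

Now follow the forecaster's line of thought. The forecaster reasoned that C8 would keep the nucleophilic character of the diazo group and that N5 would be the electrophilic end. It reasoned, probably mistakenly, that the methyl group would make C9 the richer alkyne carbon and that the difluoromethyl group would make C4 the poorer one; in the usual picture, these groups leave C9 the poorer carbon and C4 the richer. The forecaster concluded that C8-C9 should be noticeably shorter than N5-C4 at the transition state. Both bonds should still be long there and the ring should be far from closed, so the transition state should sit early on the path. For the height of the climb, the forecaster argued that the alkyne would give up part of its triple-bond character and that the dipole would lose its linear conjugation. It judged that both partners carried electron-withdrawing groups and that the orbital match would be only fair. Those costs and that match should set the barrier.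

Now open the calculation and begin with the geometry. The path runs in one stage. The optimised structure has C8-C9 measuring 2.26 Å at the transition state. The forecast of 2.20 Å for C8-C9 was 0.06 Å too short, which counts as a hit. The nitrogen-carbon contact comes next, with N5-C4 measuring 2.22 Å. The forecast of 2.55 Å for N5-C4 was 0.33 Å too long. For comparison, look at the finished ring, which has C8-C9 measuring 1.51 Å at the product end of the path and N5-C4 measuring 1.42 Å.

Lengths give distances, and the next question is how far the bonding has come. For that, note that the charges are IAO charges and the bond orders are of Wiberg's kind, in the IAO basis, at B3LYP-D3(BJ)/def2-SVP. The bond order of C8-C9 at the transition state, 0.30, and that of N5-C4, 0.28, are about the same. C8-C9 has covered 30% of the way to its product bond order at the transition state, and N5-C4 has covered 26% of the way to its product bond order. Among the bonds that the partners bring along, the calculation has a bond order of 1.25 for C8-N7, a bond order of 2.45 for C9-C4 and a bond order of 2.31 for N7-N5. The two forming bonds have made 28% of their change in bond order on average. The blind forecast that the transition state would be early holds: this is an early transition state.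

Turn now to the frontier orbitals of the separate partners. Partner A has the HOMO of partner A at -6.8 eV at B3LYP-D3(BJ)/def2-SVP and the LUMO of partner A at -2.0 eV at B3LYP-D3(BJ)/def2-SVP. Partner B has the HOMO of partner B at -7.8 eV at B3LYP-D3(BJ)/def2-SVP and the LUMO of partner B at 0.2 eV at B3LYP-D3(BJ)/def2-SVP. The gap from the HOMO of partner A to the LUMO of partner B at B3LYP-D3(BJ)/def2-SVP, 7.1 eV, is larger than the gap from the HOMO of partner B to the LUMO of partner A at B3LYP-D3(BJ)/def2-SVP, 5.8 eV. Follow the charge as well: partner A has given up 0.07 e of charge at the transition state, and partner B has taken up 0.07 e of charge at the transition state.

That leaves the energies, the part that nobody can read off a drawing. Here energies are given in electronic energy at ωB97X-D/def2-TZVP//B3LYP-D3(BJ)/def2-SVP in the gas phase, unless something else is named, and a barrier is counted from the complex of the two partners. For the whole step, the calculation has a reaction energy of -41.4 kcal/mol in electronic energy between the minima at the two ends of the path at ωB97X-D/def2-TZVP//B3LYP-D3(BJ)/def2-SVP in the gas phase. The climb to the saddle point comes out as a barrier of 26.7 kcal/mol in electronic energy above the complex of the two partners at ωB97X-D/def2-TZVP//B3LYP-D3(BJ)/def2-SVP in the gas phase. The blind forecast of 22.0 kcal/mol for the barrier in electronic energy above the complex of the two partners at ωB97X-D/def2-TZVP//B3LYP-D3(BJ)/def2-SVP in the gas phase was 4.7 kcal/mol too low.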